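`[CH2:2]=[N+:1]=[N-:6].CCOC(=O)C[C:3]#[CH:9]>>CCOC(=O)C[C:3]1=[CH:9][CH2:2][N:1]=[N:6]1`

`[CH2:2]=[N+:1]=[N-:6].c1coc(C[C:3]#[CH:9])n1>>c1coc(C[C:3]2=[CH:9][CH2:2][N:1]=[N:6]2)n1`

As drawn, from left to right, either reaction is a 1,3-dipolar cycloaddition of a diazo compound to an alkyne.

Both members start from the same dipole, diazomethane, and react at the same kind of carbon-carbon triple bond. In diazomethane the methylene carbon C2 is bonded to the central nitrogen N1, which is bonded to the terminal nitrogen N6; N1 bears a formal positive charge and N6 a formal negative charge. The partner in each member is a terminal alkyne, in which C9 carries a hydrogen and C3 carries a methylene linker. Two bonds form, C2-C9 and N6-C3, and no bond breaks as drawn. C2-N1 drops to a single bond, and C9-C3 drops to a double bond. The one group that is changed is attached to the methylene linker. In the ethoxycarbonyl member it is an ester group, whose carbonyl carbon bears an ethoxy oxygen. In the oxazol-2-yl member it is a five-membered ring of three carbons, one oxygen and one nitrogen, attached through the carbon between the two heteroatoms. The linker carbon stands next to C3, and the changed group lies further off, on that linker. Each product is a five-membered ring of three carbons and two nitrogens, with the side chain on C3.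

Two barriers that lie 1.0 kcal/mol or less apart count as too close to call; every barrier below is an electronic energy at B3LYP-D3(BJ)/def2-SVP; both media use one set of geometries, optimised in the gas phase; both members' barriers are counted from the separated molecules. The barriers in the gas phase are 12.9 kcal/mol for the ethoxycarbonyl member and 12.5 kcal/mol for the oxazol-2-yl member; at 0.4 kcal/mol apart the two are too close to call. In a conductor-like polarizable continuum model of acetonitrile the barrier is 14.7 kcal/mol for the ethoxycarbonyl member and 13.6 kcal/mol for the oxazol-2-yl member; the oxazol-2-yl member's is the lower by 1.1 kcal/mol. Set against the gas phase, the conductor-like model of acetonitrile moves the ethoxycarbonyl member's barrier by +1.8 kcal/mol and the oxazol-2-yl member's by +1.1 kcal/mol; taken as the oxazol-2-yl member's barrier less the ethoxycarbonyl member's, the gap is -0.4 kcal/mol in the gas phase and -1.1 kcal/mol in the conductor-like model of acetonitrile, a move of 0.7 kcal/mol. Taking the counted pairs of the class together, 326 pairs of 312 reactions, by size, the median move is 1.5 kcal/mol for a barrier and 0.6 kcal/mol for a gap, and eight gaps of ten move by 1.4 kcal/mol or less; where the gap is called in the gas phase, in 225 pairs, the order holds in the conductor-like model of acetonitrile in 203, turns in 1 and is too close to call in 21; the count takes in this pair too. Turning to a further pair of the class, the gap in the conductor-like model of acetonitrile is usually found within 1.4 kcal/mol of the gap in the gas phase; the barriers themselves move at least twice as far: 1.5 kcal/mol in the median against 0.6 kcal/mol; what is counted is what the change of medium does to a pair's gap, not the error of the continuum model. This pair's gap moves by 0.7 kcal/mol, within the allowance of 1.4 kcal/mol; and an order that cannot be called in the gas phase is called in the conductor-like model of acetonitrile: the lower barrier is the oxazol-2-yl member's.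

How often such an estimate holds was counted on some computed cases of the class; for further cases it may hold less often.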